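Which bonds have to be made and broken is read from the labelled reaction `COC(OC)[C:5]([C-:7](C(F)(F)F)[N+:4](C)=[CH2:6])=[O:9]>>COC(OC)[C:5]1=[C:7](C(F)(F)F)[N:4](C)[CH2:6][O:9]1`. As drawn, from left to right, this step is a ring closure of an acyl azomethine ylide to a 4-oxazoline. The bond to be made is C6-O9, and no bond is broken outright. The reactant is an open chain with O9, C5, C7, N4 and C6 as its consecutive reacting atoms. C5 is a carbonyl carbon, double-bonded to O9, and it bears a dimethoxymethyl group, whose central carbon holds two methoxy groups and one hydrogen. C7, bonded to C5 and N4, carries the formal negative charge and a trifluoromethyl group. N4 carries the formal positive charge and a methyl group, and it is double-bonded to C6. C6 is a methylene end with two hydrogens. O9 and C6, the two ends of the chain, are joined by the new bond C6-O9. C7-C5 rises to a double bond. N4-C6 drops to a single bond. C5-O9 drops to a single bond. The formal charges on C7 and N4 are gone in the drawn product, a neutral molecule. The product is a five-membered ring of O9, C5, C7, N4 and C6, in which O9 is bonded to C5 and C6, and C6 to N4. Each barrier stands above the reactant at its lowest located minimum; barriers are told in electronic energy, at B3LYP-D3(BJ)/def2-SVP; nothing was optimised in a solvent model: the gas-phase geometries are kept, and the energy in such a model is computed on them as they are. For this step a barrier of 6.2 kcal/mol in a conductor-like polarizable continuum model of acetonitrile stands beside one of 5.5 kcal/mol in the SMD (solvation model based on density) continuum model of acetonitrile, and the shift is -0.7 kcal/mol. With 55 steps of this class counted, the median of the shifts is -0.5 kcal/mol, and -0.7 kcal/mol to -0.4 kcal/mol is the span of eight in ten; this step belongs to those counted and lies at the lower edge of that span. When a further step of the class is taken up, to get the barrier in the SMD model of acetonitrile, take 0.5 kcal/mol off the one in the conductor-like model of acetonitrile; the margin on that is 0.2 kcal/mol (so far does the span reach from its median); what the margin covers is the shift's spread among the counted steps, not a model's error. Worked through for this step, 6.2 kcal/mol less 0.5 kcal/mol equals 5.7 kcal/mol; in the SMD model of acetonitrile the calculation finds 5.5 kcal/mol, and that leaves 0.2 kcal/mol, inside the margin; had nothing been taken off, 0.7 kcal/mol would lie between the two.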